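Which bonds have to be made and which broken in `C[c:1]1[n:11][n:3][cH:2][n:9][n:10]1.COB(OC)[C:4]#[CH:6]>>COB(OC)[C:4]1=[CH:6][C@:1]2(C)[N:11]=[N:3][C@H:2]1[N:9]=[N:10]2`? The step drawn here, read from left to right, is a Diels-Alder reaction of an azine with an alkyne. Start with the left side. The first molecule, `C[c:1]1[n:11][n:3][cH:2][n:9][n:10]1`, is a six-membered ring of four nitrogens and two carbons, C1 and C2, which stand opposite each other: C1 carries a methyl group and C2 a hydrogen. The second molecule, `[CH:6]#[C:4]B(OC)OC`, is a terminal alkyne: C6 carries a hydrogen, and C4 carries a boron atom with two methoxy groups on it. Now the right side, `COB(OC)[C:4]1=[CH:6][C@:1]2(C)[N:11]=[N:3][C@H:2]1[N:9]=[N:10]2`, a single molecule that holds every atom of both partners. Two bonds form, C1-C6 and C2-C4. What is gone? No bond is cut outright, and no atom leaves. C6-C4, a triple bond on the left, is a double bond on the right. In the old ring, C1-N10, C1-N11, N9-C2 and N3-C2 each drops to a single bond, while N10-N9 and N11-N3 each rises to a double bond. And what has become of C1 and C2? They are bridgeheads now, joined by three bridges of two atoms each: C6 and C4, N11 and N3, N10 and N9.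

A reaction energy is the difference between the separate, relaxed molecules of the two sides; one set of geometries, optimised at B3LYP-D3(BJ)/def2-SVP, serves both levels; the energies are electronic, in the gas phase. At B3LYP/def2-SVP this step's reaction energy is -28.9 kcal/mol; at B3LYP-D3(BJ)/def2-SVP it is -37.5 kcal/mol, a shift of -8.6 kcal/mol. In this class, with 182 steps counted, the shift has its median at -8.8 kcal/mol; -11.0 kcal/mol to -6.9 kcal/mol holds eight of ten; among those counted, this step lies inside that span. For a further step in this class, the estimate of the reaction energy at B3LYP-D3(BJ)/def2-SVP is the value at B3LYP/def2-SVP less 8.8 kcal/mol, usually to within 2.2 kcal/mol, as far as that span reaches from the median; that margin is on the change of level alone. Worked on this step, -28.9 kcal/mol less 8.8 kcal/mol makes -37.7 kcal/mol, against -37.5 kcal/mol at B3LYP-D3(BJ)/def2-SVP, 0.2 kcal/mol away, inside the margin; the rule aside, 8.6 kcal/mol separates the value at B3LYP/def2-SVP from the value at B3LYP-D3(BJ)/def2-SVP.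

How often such an estimate holds was counted on some computed cases of the class; for further cases it may hold less often.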